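`C[N+:7]([B-:5](F)(F)[CH2:4][C:6](c1c(F)c(F)c(F)c(F)c1F)=[CH2:3])=[CH2:2]>>C[N:7]([B:5](F)F)[CH2:2][CH2:3][C:6](c1c(F)c(F)c(F)c(F)c1F)=[CH2:4]`

`C[N+:7]([B-:5](F)(F)[CH2:4][C:6](c1cc(F)cc(F)c1)=[CH2:3])=[CH2:2]>>C[N:7]([B:5](F)F)[CH2:2][CH2:3][C:6](c1cc(F)cc(F)c1)=[CH2:4]`

As drawn, from left to right, either reaction is a transfer of the allyl group from boron to the imine carbon within the adduct of an allylborane with an imine, over a ring of six, giving an aminoborane.

The working parts are the same in the pentafluorophenyl member and the 3,5-difluorophenyl member. Nitrogen N7 carries a methyl group, a double bond to the methylene carbon C2 and a single bond to boron B5, and it has the formal positive charge. B5 has the formal negative charge and holds two fluorines and the methylene carbon C4. C4 is bonded to C6, and C6 has a double bond to the terminal methylene carbon C3. Count round from C2 through N7, B5, C4 and C6 to C3 and you have the six atoms of the ring.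

In both reactions C3-C2 forms and C4-B5 breaks. C6-C4 rises to a double bond, C3-C6 drops to a single bond, and N7-C2 drops to a single bond.

The one thing changed is the aryl ring on C6. C6 is bonded to C3 and to C4, so the ring sits next to the two carbons that gain and lose a bond. The pentafluorophenyl member has fluorine on all five free ring carbons. The 3,5-difluorophenyl member has fluorine on two of them and hydrogen on the other three.

Each product is a neutral aminoborane. N7 carries the methyl group, B5 with its two fluorines, and C2, which is now bonded to C3. C3 is bonded to C6, and C6 carries its aryl ring and a double bond to the methylene carbon C4.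

The two barriers have the same kind of zero: the reactant at its lowest located minimum; the geometries come from B3LYP-D3(BJ)/def2-SVP for both levels; at 1.0 kcal/mol or less a gap counts as too close to call; the numbers compared are electronic energies in the gas phase.

The pentafluorophenyl member's barrier stands at 7.1 kcal/mol and the 3,5-difluorophenyl member's at 5.2 kcal/mol at B3LYP-D3(BJ)/def2-SVP, a gap of 1.9 kcal/mol with the 3,5-difluorophenyl member as the lower.

At ωB97M-V/def2-TZVP the barrier is 11.1 kcal/mol for the pentafluorophenyl member and 9.5 kcal/mol for the 3,5-difluorophenyl member, a gap of 1.6 kcal/mol with the 3,5-difluorophenyl member as the lower.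

Between B3LYP-D3(BJ)/def2-SVP and ωB97M-V/def2-TZVP the two barriers move by +4.0 kcal/mol (the pentafluorophenyl member) and +4.3 kcal/mol (the 3,5-difluorophenyl member): the gap (the 3,5-difluorophenyl member's barrier less the pentafluorophenyl member's) goes from -1.9 kcal/mol to -1.6 kcal/mol and so moves by 0.3 kcal/mol.

With 101 pairs of 97 reactions of this class counted, a single barrier moves by a median of 4.1 kcal/mol, the gap of a pair by a median of 0.4 kcal/mol, signs left aside; eight of ten gaps stay within 0.7 kcal/mol; counted over the 71 pairs whose gap is called at B3LYP-D3(BJ)/def2-SVP: the same order at ωB97M-V/def2-TZVP in 70, the other order in none, too close to call in 1; the count takes in this pair too.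

For a further pair of this class, the gap at ωB97M-V/def2-TZVP is estimated as the gap at B3LYP-D3(BJ)/def2-SVP, plus or minus 0.7 kcal/mol in eight cases of ten; a single barrier is another matter: its median move, 4.1 kcal/mol, is at least twice the gap's, 0.4 kcal/mol; the 0.7 kcal/mol comes from the spread of the gaps' moves and says nothing of the error of either level.

Worked on this pair: a move of 0.3 kcal/mol, within the allowance of 0.7 kcal/mol; the pair's order holds: the 3,5-difluorophenyl member has the lower barrier at B3LYP-D3(BJ)/def2-SVP and at ωB97M-V/def2-TZVP.

How often such an estimate holds was counted on some computed cases of the class; for further cases it may hold less often.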